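Which bonds have to be made and broken in the step `CC/[N:5]=[C:1](\C)[N:2](c1ccoc1)[C:4](C)=O>>CC[N:5](/[C:1](C)=[N:2]/c1ccoc1)[C:4](C)=O`, and what sits at the reacting atoms?

The step drawn here, read from left to right, is a 1,3-shift of an acyl group between the two nitrogens of an amidine.

C4-N5 has to form and C4-N2 has to break. N2-C1 rises to a double bond, and C1-N5 drops to a single bond.

In the reactant, C1 is the amidine carbon: it carries a methyl group and is bonded to both nitrogens, by a double bond to N5 and by a single bond to N2. N5 carries an ethyl group and nothing else beyond C1. N2 has three single bonds, to C1, to C4 and to a carbon of a furan ring. C4 is the carbonyl carbon of an acetyl group: besides N2, it bears a methyl group and a doubly bonded oxygen. As drawn, the ethyl group on N5 and the methyl group on C1 stand on the same side of the double bond.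

The furan ring has five atoms, four carbons and one oxygen. The ring carbon bonded to the amidine nitrogen has one ring carbon between it and the ring oxygen on one side and two on the other. None of the ring's bonds changes in this step.

In the product, the acetyl group stands on N5, which now bears the ethyl group, C1 and C4, all by single bonds. N2 now bears the furan ring and a double bond to C1, and as drawn N5 and the furan ring stand on opposite sides of that double bond.

B3LYP-D3(BJ)/def2-SVP, gas phase, for energies, geometries and harmonic frequencies alike; in this class one molecule passes through the saddle point, and both barriers count from the reactant at its lowest located minimum.

Added here is the change in zero-point energy, the energy that a molecule's vibrations keep even at absolute zero.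

25.1 kcal/mol in electronic energy, 24.0 kcal/mol with zero-point energy: a correction of -1.1 kcal/mol.

Over 59 counted reactions of the class: a median of -1.7 kcal/mol, -2.0 kcal/mol to -1.4 kcal/mol for four in five.

Among these reactions a correction of -1.7 kcal/mol brought the electronic barrier to the one with zero-point energy, within a margin of 0.3 kcal/mol, in at least four cases in five.

Here: 23.4 kcal/mol with the median correction, 24.0 kcal/mol by the calculation: 0.6 kcal/mol apart, outside the margin.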